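The bonds to be made and broken carry their atom labels in `O=C1CC/[N+:4](=[CH:9]\c2ccccc2)[N-:7]1.C[CH:2]=[O:1]>>C[C@H:2]1[C@@H:9](c2ccccc2)[N:4]2CCC(=O)[N:7]2[O:1]1`. C9-C2 forms, joining the carbon that bears the phenyl ring to the carbonyl carbon of the partner. N7-O1 forms, joining the negatively charged nitrogen to the carbonyl oxygen. C9-N4 drops to a single bond, and C2-O1 drops to a single bond. The product holds a new five-membered ring of C2, C9, N4, N7 and O1.

The step drawn here, read from left to right, is a 1,3-dipolar cycloaddition of an azomethine imine to a carbonyl group. This way round is one of two ways in which these two partners could add; calculation alone does not settle which way such partners take in an experiment.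

The saddle point and the minima on both sides were optimised at B3LYP-D3(BJ)/def2-SVP, and the transition state is endo. Every other level here is a single point on those geometries. What does going to each of those levels do to the barrier? How high is the barrier at each of them? And what reaction energy belongs to each? For what comes, the level is B3LYP-D3(BJ)/def2-SVP in the gas phase, the energies are given in electronic energy and a barrier is counted from the separated molecules, unless something else is named.

The single points come one functional at a time, and within a functional the smaller basis set comes ahead. From B3LYP-D3(BJ)/def2-SVP to B3LYP/6-31G(d)//B3LYP-D3(BJ)/def2-SVP the barrier, counted from the separated molecules, rises by 7.3 kcal/mol (this shift includes the effect of dropping the dispersion correction); both barriers are in electronic energy in the gas phase. The next functional starts on that same basis set: from B3LYP-D3(BJ)/def2-SVP to M06-2X/6-31G(d)//B3LYP-D3(BJ)/def2-SVP the barrier, counted from the separated molecules, moves by 0.7 kcal/mol: the two values count as about the same; both barriers are in electronic energy in the gas phase. Keeping that functional and taking the other basis set, from B3LYP-D3(BJ)/def2-SVP to M06-2X/6-311+G(d,p)//B3LYP-D3(BJ)/def2-SVP the barrier, counted from the separated molecules, rises by 2.2 kcal/mol; both barriers are in electronic energy in the gas phase. A third functional comes in on that basis set: from B3LYP-D3(BJ)/def2-SVP to ωB97X-D/6-311+G(d,p)//B3LYP-D3(BJ)/def2-SVP the barrier, counted from the separated molecules, moves by 0.4 kcal/mol: the two values count as about the same; both barriers are in electronic energy in the gas phase. For the last single point, from B3LYP-D3(BJ)/def2-SVP to ωB97M-V/def2-TZVP//B3LYP-D3(BJ)/def2-SVP the barrier, counted from the separated molecules, moves by 0.4 kcal/mol: the two values count as about the same; both barriers are in electronic energy in the gas phase.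

How high, then, is the barrier at each level, taken in that order? The optimised structures give a 23.7 kcal/mol barrier in electronic energy above the separated molecules at B3LYP-D3(BJ)/def2-SVP in the gas phase. The first single point comes to a 31.0 kcal/mol barrier in electronic energy above the separated molecules at B3LYP/6-31G(d)//B3LYP-D3(BJ)/def2-SVP in the gas phase. Next in line stands a 23.0 kcal/mol barrier in electronic energy above the separated molecules at M06-2X/6-31G(d)//B3LYP-D3(BJ)/def2-SVP in the gas phase. Its companion on the other basis set shows a 25.9 kcal/mol barrier in electronic energy above the separated molecules at M06-2X/6-311+G(d,p)//B3LYP-D3(BJ)/def2-SVP in the gas phase. The calculation continues with a 24.1 kcal/mol barrier in electronic energy above the separated molecules at ωB97X-D/6-311+G(d,p)//B3LYP-D3(BJ)/def2-SVP in the gas phase. The closing single point has a 24.1 kcal/mol barrier in electronic energy above the separated molecules at ωB97M-V/def2-TZVP//B3LYP-D3(BJ)/def2-SVP in the gas phase.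

Now the reaction energies, in the same order of levels. The optimised structures give a 13.6 kcal/mol reaction energy in electronic energy between the separate, relaxed molecules of the two sides at B3LYP-D3(BJ)/def2-SVP in the gas phase. The first single point comes to a 21.2 kcal/mol reaction energy in electronic energy between the separate, relaxed molecules of the two sides at B3LYP/6-31G(d)//B3LYP-D3(BJ)/def2-SVP in the gas phase. Next in line stands a 4.5 kcal/mol reaction energy in electronic energy between the separate, relaxed molecules of the two sides at M06-2X/6-31G(d)//B3LYP-D3(BJ)/def2-SVP in the gas phase. Its companion on the other basis set shows an 8.7 kcal/mol reaction energy in electronic energy between the separate, relaxed molecules of the two sides at M06-2X/6-311+G(d,p)//B3LYP-D3(BJ)/def2-SVP in the gas phase. The calculation continues with a 9.8 kcal/mol reaction energy in electronic energy between the separate, relaxed molecules of the two sides at ωB97X-D/6-311+G(d,p)//B3LYP-D3(BJ)/def2-SVP in the gas phase. The closing single point has a 6.6 kcal/mol reaction energy in electronic energy between the separate, relaxed molecules of the two sides at ωB97M-V/def2-TZVP//B3LYP-D3(BJ)/def2-SVP in the gas phase.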